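What sits at the atoms that react in `CC[S:7]([CH2:9][CH3:2])=[N:8]C(=O)C(OC)OC`? S7 bears two ethyl groups and a double bond to N8. N8 bears a dimethoxyacetyl group, joined through its carbonyl carbon, and no hydrogen. C9 is the methylene carbon of one ethyl group, bonded to S7, and C2 is the methyl carbon of that same group, carrying H2 beside two further hydrogens.

The step as drawn is `CC[S:7]([CH2:9][CH3:2])=[N:8]C(=O)C(OC)OC>>[CH2:2]=[CH2:9].CC[S:7][NH:8]C(=O)C(OC)OC`. As drawn, from left to right, this step is a syn elimination of a sulfilimine over five centres, the nitrogen taking the beta hydrogen, giving an alkene and a sulfenamide.

What stands on the product side? One molecule is ethene, `[CH2:2]=[CH2:9]`, made of C2 and C9, each a methylene carbon with two hydrogens. The other is the sulfenamide `CC[S:7][NH:8]C(=O)C(OC)OC`, in which S7 bears one ethyl group and a single bond to N8. N8 there carries the former H2 and the dimethoxyacetyl group.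

Which bonds differ between the two sides? H2-N8 is the new bond, present only in the sulfenamide. H2-C2 is lost from the ethyl group, and C9-S7 is lost as well, which parts the two-carbon fragment from the sulfur. C2-C9, a single bond in the reactant, rises to a double bond in ethene.

The geometries come from B3LYP-D3(BJ)/def2-SVP and stay the same at both levels; a reaction energy is the difference between the separate, relaxed molecules of the two sides; the energies are electronic, in the gas phase. This step's reaction energy is -5.7 kcal/mol at B3LYP-D3(BJ)/def2-SVP and -0.3 kcal/mol at ωB97M-V/def2-TZVP: the reaction energy shifts by +5.4 kcal/mol. Within the class, over 95 counted steps, shifts run from +3.8 kcal/mol to +5.8 kcal/mol in eight cases of ten, with a median of +4.6 kcal/mol; this step is among those counted and lies inside that span. For a further step in this class, the estimate of the reaction energy at ωB97M-V/def2-TZVP is the value at B3LYP-D3(BJ)/def2-SVP plus 4.6 kcal/mol, with a margin of 1.2 kcal/mol, that span's farthest reach from its median; what the margin covers is the shift's spread among the counted steps, not the error of either level. For this step the rule yields -5.7 kcal/mol plus 4.6 kcal/mol, that is -1.1 kcal/mol, against -0.3 kcal/mol at ωB97M-V/def2-TZVP; the difference, 0.8 kcal/mol, is inside the margin; if the 4.6 kcal/mol is left out, the gap comes to 5.4 kcal/mol.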